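`COc1cccc([C:5]#[CH:4])c1.C1CO[BH:1]O1`

Which bonds have to be made and broken among C5, C4, B1 and H1? Read them off the reaction as drawn: `COc1cccc([C:5]#[CH:4])c1.C1CO[BH:1]O1>>COc1cccc([C:5](=[CH2:4])[B:1]2OCCO2)c1`. As drawn, from left to right, this step is a hydroboration of an alkyne by a free monomeric borane, boron and hydrogen adding to one side over four centres. Start on the left, where you have two molecules. The first is a benzene ring carrying a methoxy group and an ethynyl group, with one ring carbon between the two carbons that bear them. The second is a five-membered ring of boron, two oxygens and two methylene carbons. Where are the reacting atoms? In the ethynyl group, C5 is the carbon joined to the benzene ring, and C4 is the end carbon, which bears one hydrogen of its own. In the second molecule, B1 is the ring boron, bonded to the two ring oxygens and to H1. Now turn to the right side, which holds one molecule. Which of the two alkyne carbons takes the boron? C5-B1 forms, at the carbon that carries the benzene ring. Where does the hydrogen go? C4-H1 forms at the end carbon, and B1-H1 breaks: H1 passes from boron to C4. Between C5 and C4 you see a triple bond on the left and a double bond on the right. What stands at the ends of that double bond? C5 bears the benzene ring and the boron, and C4 is a methylene end, with the former H1 beside the hydrogen it had from the start. B1 is now bonded to the two ring oxygens and to C5. Electronic energies in the gas phase are used throughout; both levels are run on one set of geometries, from B3LYP-D3(BJ)/def2-SVP; each reaction energy is taken between the separate, relaxed molecules of the two sides. This step's reaction energy reads -45.5 kcal/mol at M06-2X/def2-TZVP and -47.8 kcal/mol at ωB97M-V/def2-TZVP: the reaction energy shifts by -2.3 kcal/mol. In this class, with 155 steps counted, the shift has a median of -1.9 kcal/mol, eight of ten from -2.3 kcal/mol to -1.5 kcal/mol; this step is among those counted and lies at the lower end of that span. For a further step in this class, take 1.9 kcal/mol off the value at M06-2X/def2-TZVP, and the result estimates that step's reaction energy at ωB97M-V/def2-TZVP; 0.4 kcal/mol is the margin (how far that span reaches from its median); what the margin covers is the shift's spread among the counted steps, not the error of either level. This step by the rule: -45.5 kcal/mol less 1.9 kcal/mol comes to -47.4 kcal/mol, where ωB97M-V/def2-TZVP gives -47.8 kcal/mol; the difference, 0.4 kcal/mol, is inside the margin; without the median shift the two values lie 2.3 kcal/mol apart.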